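The pyrone `COC(=O)[c:8]1c(=O)o[cH:3][cH:4][cH:7]1` carries a methyl ester group on C8. C8 stands in the ring between C7 and the ring carbonyl carbon, and that carbonyl carbon is joined to the ring oxygen. The ring oxygen is joined in turn to C3, which bears one hydrogen and has C4 as its other ring neighbour. C4 and C7 each bear one hydrogen. The ring of this molecule has six members, five carbons and one oxygen.

The alkene `CS[CH:1]=[CH2:9]` has two different ends. C1 bears a methylthio group, bonded through sulfur, and one hydrogen. C9 is a methylene end with two hydrogens.

The change as drawn is `COC(=O)[c:8]1c(=O)o[cH:3][cH:4][cH:7]1.CS[CH:1]=[CH2:9]>>COC(=O)[C@:8]12C(=O)O[C@H:3]([CH:4]=[CH:7]1)[C@@H:1](SC)[CH2:9]2`.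

As drawn, from left to right, this step is a Diels-Alder reaction of a 2-pyrone with an alkene.

Which atoms are joined? Two bonds form: C8-C9 and C3-C1. The methylene end C9 goes to C8, the carbon with the ester group. C1, the carbon with the methylthio group, goes to C3, the carbon attached to the ring oxygen. No bond breaks in the drawing.

What becomes of the drawn double bonds? C8-C7 drops to a single bond, and so does C4-C3. C9-C1 drops to a single bond as well. C7-C4 rises to a double bond, and this is the one double bond left between carbons of the old ring.

What does each reacting atom bear in the product, `COC(=O)[C@:8]12C(=O)O[C@H:3]([CH:4]=[CH:7]1)[C@@H:1](SC)[CH2:9]2`? C8 has four carbon neighbours: the ester carbon, the carbonyl carbon of the ring, C7 and C9. C3 has the ring oxygen, C4, C1 and one hydrogen. C1 has sulfur, C3, C9 and one hydrogen. C9 has C8, C1 and two hydrogens.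

How are the rings joined in the product? C8 and C3 are the two bridgeheads. Three links of two atoms run between them: the carbonyl carbon with the oxygen, C7 with C4, and C9 with C1. C8, C3 and C1 are drawn with a defined configuration.

Energies are electronic, at B3LYP-D3(BJ)/def2-SVP in the gas phase, counted from the complex of the two partners; how far a bond has come means the share made of its change in Wiberg bond order between the path's two ends.

This step's barrier is 26.0 kcal/mol and its reaction energy -14.9 kcal/mol.

The saddle point in numbers: C8-C9 2.19 Å (bond order 0.40) and C3-C1 2.14 Å (bond order 0.42).

43%: so far, on the mean, the two forming bonds have come at the saddle point; over 181 steps of the class, computed alike, the median is 40%, and the middle eight tenths run from 37% to 43%: this step lies at the upper edge of that span, within a point of its end.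

These steps split at their median reaction energy, -14.4 kcal/mol: the more downhill half has its saddle points at a median of 40%, the other half at 41%: within a point of each other: in this class the two halves do not part; this step is of the more downhill half.

Three classes, computed alike and ordered by their median reaction energies, each with that median and, behind it, the median of how far the bonds have come at its saddle points: an uncatalysed four-centre hydrosilylation of a carbonyl group, 44 steps: -36.5 kcal/mol, 42%; this step's class, 181 steps: -14.4 kcal/mol, 40%; a loss of dihydrogen from a five-membered ring (a 1,4-elimination across the ring), 189 steps: +10.5 kcal/mol, 47%.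

A next step of this step's class has 3 points to allow for around the class's median: eight of ten or more of its steps keep within that. With the geometries unchanged, a better level, ωB97M-V/def2-TZVP, gives this step a reaction energy of -22.3 kcal/mol. At ωB97M-V/def2-TZVP the median reaction energy for this step's class would be about -21 kcal/mol in place of -14.4 kcal/mol.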